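Before anything else, the drawing: `c1cc([SiH2:7][CH2:9][C:1]#[N:6])co1>>c1cc([SiH2:7][N:6]=[C:1]=[CH2:9])co1`. As drawn, from left to right, this step is a 1,3 shift of silicon from carbon to nitrogen in alpha-silyl nitriles.

The forecaster pictured the silicon group walking from C9 across C1 onto N6. As drawn, Si7 carries two hydrogens and the furan ring, and C9 links it to the cyano carbon C1. The product has Si7 on N6, with C1 doubly bound to both N6 and C9.

What has to be known before such a picture can be trusted? One needs the shape of the transition state, the distances from silicon to its two partners, the height of the climb and the place of the saddle point along the path. The forecaster reasoned that the shift would pass through a compact cyclic transition state. It expected Si7 to be bound to C9 and N6 at once. The forecaster argued that silicon would tolerate such five-coordinate character well. It thought the lone pair of the nitrile nitrogen would be a good incoming donor.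

How long should the two bonds to silicon be at that point? The forecaster expected Si7-C9 to be stretched well beyond a normal single bond. It expected Si7-N6 to be fairly short already, as a compact cyclic arrangement would demand.

And what should the passage cost? The forecaster judged that closing the cyclic arrangement and bending the linear nitrile would supply the height of the barrier. The furyl group should make silicon somewhat more electrophilic and ease the climb a little.

Where should the saddle point lie? The forecaster reasoned that bond breaking and bond making would be roughly balanced, so the transition state should sit in the middle of the path.

Now the calculation, one question at a time. Does anything interrupt the way from reactant to product? The path has a single stage, and its transition state has a single imaginary frequency of 423i cm-1.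

Take the bond to carbon. The reactant supplies the starting point, with an Si7-C9 distance of 1.92 Å at the reactant end of the path. The optimised transition state has an Si7-C9 distance of 2.36 Å at the transition state. The forecast of 2.25 Å for Si7-C9 turned out 0.11 Å too short, which counts as a hit.

Next comes the nitrogen side, whose target is an Si7-N6 distance of 1.76 Å at the product end of the path. The saddle structure shows an Si7-N6 distance of 2.27 Å at the transition state. The forecast of 2.05 Å for Si7-N6 turned out 0.22 Å too short.

How high is the climb, then? Here the level is ωB97M-V/def2-TZVP//B3LYP-D3(BJ)/def2-SVP in the gas phase, energies are told in free energy (low modes after Grimme, 1 atm) and a barrier is measured from the reactant at its lowest located minimum, save where something else is named. The calculation gives a barrier that comes to 51.8 kcal/mol in free energy (low modes after Grimme, 1 atm) above the reactant at its lowest located minimum at ωB97M-V/def2-TZVP//B3LYP-D3(BJ)/def2-SVP in the gas phase. The blind forecast of 37.0 kcal/mol for the barrier in free energy (low modes after Grimme, 1 atm) above the reactant at its lowest located minimum at ωB97M-V/def2-TZVP//B3LYP-D3(BJ)/def2-SVP in the gas phase turned out 14.8 kcal/mol too low. The product side comes with a reaction energy of 9.4 kcal/mol in free energy (low modes after Grimme, 1 atm) between the reactant and the product, each at its lowest located minimum at ωB97M-V/def2-TZVP//B3LYP-D3(BJ)/def2-SVP in the gas phase.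

One question remains, the place of the saddle point, and distances are a poor yardstick for it. A measure of bonding is needed: by bond order is meant the Wiberg bond order in the IAO basis, by charge the IAO charge, at B3LYP-D3(BJ)/def2-SVP. The two bonds at silicon appear as Si7-C9 with a bond order of 0.27 at the transition state and Si7-N6 with a bond order of 0.22. Inside the chain of C9, C1 and N6 there stand C9-C1 with a bond order of 1.28 and C1-N6 with a bond order of 2.37.

Has charge moved on the way up? Silicon has a charge of 0.81 e on Si7 at the reactant end of the path, beside a charge of 0.97 e on Si7 at the transition state. Nitrogen shows a charge of -0.25 e on N6 at the reactant end of the path, beside a charge of -0.34 e on N6 at the transition state. The methylene end has a charge of -0.55 e on C9 at the reactant end of the path, beside a charge of -0.55 e on C9 at the transition state.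

What does the motion across the barrier look like? Of the stretching of the two forming and breaking bonds in the imaginary mode, Si7-N6 makes up 53%.

How far has each bond come? Si7-C9 has covered 71% of the way to its product bond order at the transition state. Si7-N6 has covered 24% of the way to its product bond order. At the transition state, Si7-C9 is further along than Si7-N6, with a synchronicity of 0.51 at the transition state. By this measure, bond breaking and bond making are less balanced than the forecaster expected, with breaking ahead. The two forming and breaking bonds have made 47% of their change in bond order on average at the transition state. The blind forecast that the transition state would be central holds: this is a central transition state.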